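How does this ring give up its two hydrogens, and how high does the path have to go?

Let us begin with what the drawing tells us: `O=C(C(F)(F)F)[C:1]1=[CH:8][CH2:3]C[CH2:9]1>>O=C(C(F)(F)F)[C:1]1=[CH:9]C[CH:3]=[CH:8]1.[H][H]`. The reactant, `O=C([C:1]1=[CH:8][CH2:3]C[CH2:9]1)C(F)(F)F`, is a five-membered carbon ring. C1 carries the trifluoroacetyl group, which is a carbonyl carbon with a trifluoromethyl group on it, and the ring double bond joins C1 to C8. On the other side of C1 stands C9, a methylene carbon that bears H9. Next to C8 stands C3, also a methylene carbon, and it bears H3. One further methylene carbon, which has no label, links C3 and C9 and closes the ring. So H3 and H9 sit on the two ring carbons that flank the double bond.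

Now the changes. H3-C3 breaks, C9-H9 breaks, and a new bond H3-H9 forms. Inside the ring, C3-C8 rises to a double bond, C1-C9 rises to a double bond, and C8-C1 drops to a single bond. What remains is `O=C([C:1]1=[CH:9]C[CH:3]=[CH:8]1)C(F)(F)F`, with the trifluoroacetyl group still on C1, and the departing molecule is `[H][H]`.

The step drawn here, read from left to right, is a loss of dihydrogen from a five-membered ring (a 1,4-elimination across the ring).

What would one expect from the structures alone? The forecaster reasoned that H3 and H9 would start apart. It argued that the H3-H9 bond would have to be built while both carbon-hydrogen bonds were largely broken. It thought the five-membered ring would make matters worse, and it expected a very high barrier. The forecaster judged that the step would be strongly endothermic, so it expected a late transition state with both carbon-hydrogen bonds much elongated and the H3-H9 bond nearly formed. It mistakenly reasoned that the trifluoroacetyl group would make H9 the more acidic hydrogen (the more acidic one is really H3, on the enone's γ carbon), and on that premise it expected C9-H9 to loosen before H3-C3. It expected a single transition state on a one-stage path, with the two carbon-hydrogen bonds changing unevenly.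

Now let us walk along the path, and let me fix our terms for the walk. For the energies, what follows is electronic energy at B3LYP-D3(BJ)/def2-SVP in the gas phase wherever nothing else is named, with each barrier counted from the minimum at the reactant end of the path. For the bonds, the charges are IAO charges and the bond orders are of Wiberg's kind, in the IAO basis.

Each stop is placed as a percentage of the stretch of the path in which the bonds change, and that lets you locate it yourself. At each stop, read three things: the energy, the distances and the bond orders. The three bonds to watch are H3-H9, H3-C3 and C9-H9.

Where does the transition state lie? The transition state lies at 42% of the stretch of the path in which the bonds change. What do the three bonds look like at that spot? At 42% of the stretch of the path in which the bonds change the electronic energy at B3LYP-D3(BJ)/def2-SVP in the gas phase is 61.5 kcal/mol above the minimum at the reactant end of the path, with H3-H9 at 0.97 Å (bond order 0.50), H3-C3 at 1.61 Å (0.36), C9-H9 at 1.56 Å (0.40).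

So how high is the climb? It comes out as a 61.5 kcal/mol barrier in electronic energy above the minimum at the reactant end of the path at B3LYP-D3(BJ)/def2-SVP in the gas phase. Beside it stands a 65.1 kcal/mol barrier in electronic energy above the minimum at the reactant end of the path at ωB97M-V/def2-TZVP//B3LYP-D3(BJ)/def2-SVP in the gas phase. On the height, the blind forecast of 72.0 kcal/mol for the barrier in electronic energy above the minimum at the reactant end of the path at B3LYP-D3(BJ)/def2-SVP in the gas phase was 10.5 kcal/mol too high. For the place of this saddle point along the stretch, the blind forecast that the transition state would be late does not hold: judged by how far the bond changes have come, the transition state is central.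

Do the two carbon-hydrogen bonds go one after the other, or side by side? H3-C3 and C9-H9 are about equally far along at the transition state. The blind forecast that C9-H9 would change before H3-C3 along the path stays open: the calculation does not settle it. The forecast that the path would run in one stage holds: along the path the bonds change in one stage.

Next, look once more at the hydrogen pair, and at the distance from each hydrogen to its carbon, on the far side of the saddle point. At 91% of the stretch of the path in which the bonds change the electronic energy at B3LYP-D3(BJ)/def2-SVP in the gas phase is 46.9 kcal/mol above the minimum at the reactant end of the path, with H3-H9 at 0.77 Å (bond order 0.91), H3-C3 at 2.11 Å (0.05), C9-H9 at 2.06 Å (0.06). The point at 91% of that stretch is not the path's end: its energy stands 13.6 kcal/mol above the minimum at the product end of the path. The calculation gives a reaction energy of 33.3 kcal/mol in electronic energy between the minima at the two ends of the path at B3LYP-D3(BJ)/def2-SVP in the gas phase.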